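Start with the ring in which the bonds change, in `F[C:6]([CH:4]=[CH2:5])=[CH2:8].N#Cc1cccc([CH:9]=[O:2])c1>>N#Cc1cccc([C@H:9]2[CH2:8][C:6](F)=[CH:4][CH2:5][O:2]2)c1`: at the saddle point the reacting atoms C8, C6, C4, C5, O2 and C9 form a ring of six, and the transition state is endo.

As drawn, from left to right, this step is a hetero-Diels-Alder reaction of a diene with a heterodienophile.

What can the drawing alone tell us? C8 and C5 are the two methylene ends of the fluorinated partner, with the fluorine on C6. C9 is the aldehyde carbon, which bears the benzene ring with its cyano group, and O2 is the aldehyde oxygen. C8-C9 forms and C5-O2 forms. C6-C4 rises to a double bond, while C8-C6, C4-C5 and C9-O2 each drop to a single bond.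

A sceptic asks next where the structures come from. The saddle point and the minima on both sides were optimised at B3LYP-D3(BJ)/def2-SVP, in gas phase, and every other level here is a single point on those structures. How high is the barrier, and how much does its number depend on the level named beside it? Does the reaction energy depend on the level too?

For what comes now, unless the sentence names something else, read every energy as electronic energy at B3LYP-D3(BJ)/def2-SVP in the gas phase and every barrier as measured from the separated molecules. At the level of the geometry, the calculation gives a barrier of 18.0 kcal/mol at B3LYP-D3(BJ)/def2-SVP in the gas phase, in electronic energy, above the separated molecules. For the whole step it has a reaction energy of -23.4 kcal/mol at B3LYP-D3(BJ)/def2-SVP in the gas phase, in electronic energy, between the separate, relaxed molecules of the two sides.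

Now one basis set after another, with the functional kept. What does B3LYP-D3(BJ)/6-31G(d) give? The answer for the climb is a barrier of 17.3 kcal/mol at B3LYP-D3(BJ)/6-31G(d)//B3LYP-D3(BJ)/def2-SVP in the gas phase, in electronic energy, above the separated molecules. Beside it stands a reaction energy of -23.2 kcal/mol at B3LYP-D3(BJ)/6-31G(d)//B3LYP-D3(BJ)/def2-SVP in the gas phase, in electronic energy, between the separate, relaxed molecules of the two sides. In electronic energy in the gas phase, the change from B3LYP-D3(BJ)/def2-SVP to B3LYP-D3(BJ)/6-31G(d)//B3LYP-D3(BJ)/def2-SVP moves the barrier, counted from the separated molecules, by 0.7 kcal/mol: the two values count as about the same.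

And B3LYP-D3(BJ)/def2-TZVP? These structures now carry a barrier of 21.7 kcal/mol at B3LYP-D3(BJ)/def2-TZVP//B3LYP-D3(BJ)/def2-SVP in the gas phase, in electronic energy, above the separated molecules. The whole step comes to a reaction energy of -17.2 kcal/mol at B3LYP-D3(BJ)/def2-TZVP//B3LYP-D3(BJ)/def2-SVP in the gas phase, in electronic energy, between the separate, relaxed molecules of the two sides. In electronic energy in the gas phase, the change from B3LYP-D3(BJ)/def2-SVP to B3LYP-D3(BJ)/def2-TZVP//B3LYP-D3(BJ)/def2-SVP raises the barrier, counted from the separated molecules, by 3.7 kcal/mol.

What does another functional give on the same structures? Single points at M06-2X/6-311+G(d,p) yield a barrier of 21.7 kcal/mol at M06-2X/6-311+G(d,p)//B3LYP-D3(BJ)/def2-SVP in the gas phase, in electronic energy, above the separated molecules. With them comes a reaction energy of -26.1 kcal/mol at M06-2X/6-311+G(d,p)//B3LYP-D3(BJ)/def2-SVP in the gas phase, in electronic energy, between the separate, relaxed molecules of the two sides. In electronic energy in the gas phase, the change from B3LYP-D3(BJ)/def2-SVP to M06-2X/6-311+G(d,p)//B3LYP-D3(BJ)/def2-SVP raises the barrier, counted from the separated molecules, by 3.7 kcal/mol.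

Does the basis set count here as well? Moving to M06-2X/def2-TZVP, we find a barrier of 22.8 kcal/mol at M06-2X/def2-TZVP//B3LYP-D3(BJ)/def2-SVP in the gas phase, in electronic energy, above the separated molecules. The step as a whole stands at a reaction energy of -25.4 kcal/mol at M06-2X/def2-TZVP//B3LYP-D3(BJ)/def2-SVP in the gas phase, in electronic energy, between the separate, relaxed molecules of the two sides. In electronic energy in the gas phase, the change from B3LYP-D3(BJ)/def2-SVP to M06-2X/def2-TZVP//B3LYP-D3(BJ)/def2-SVP raises the barrier, counted from the separated molecules, by 4.8 kcal/mol.

One level remains, ωB97M-V/def2-TZVP, with a third functional. What does it say? Its single points yield a barrier of 22.8 kcal/mol at ωB97M-V/def2-TZVP//B3LYP-D3(BJ)/def2-SVP in the gas phase, in electronic energy, above the separated molecules. For the step it has a reaction energy of -25.1 kcal/mol at ωB97M-V/def2-TZVP//B3LYP-D3(BJ)/def2-SVP in the gas phase, in electronic energy, between the separate, relaxed molecules of the two sides. In electronic energy in the gas phase, the change from B3LYP-D3(BJ)/def2-SVP to ωB97M-V/def2-TZVP//B3LYP-D3(BJ)/def2-SVP raises the barrier, counted from the separated molecules, by 4.8 kcal/mol.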